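`CCCC[c:9]1[n:3][n:4][n:1](C)[n:8]1>>CCCC[C:9]#[N+:8][N-:1]C.[N:3]#[N:4]`

`CCOC(=O)C[c:9]1[n:3][n:4][n:1](C)[n:8]1>>CCOC(=O)C[C:9]#[N+:8][N-:1]C.[N:3]#[N:4]`

Each of the two reactions drawn here, read from left to right, is a loss of dinitrogen from a 2-substituted tetrazole to a nitrile imine.

The propyl member and the ethoxycarbonyl member start from the same five-membered ring, built from one carbon, C9, and four nitrogens, N1, N3, N4 and N8. In this ring N3 is bonded to C9 and N4, while N8 is bonded to C9 and N1. A methyl group stands on N1 in each reactant. The same two ring bonds break in both reactions, C9-N3 and N1-N4, and no new bond forms between atoms that were apart. N3 and N4 stay bonded to each other and leave as dinitrogen, drawn with a triple bond. The other product is an open chain of C9, N8 and N1, with a triple bond drawn between C9 and N8, a positive charge on N8, a negative charge on N1 and the methyl group still on N1. Outside the ring, C9 carries a methylene carbon in both members. That methylene carbon bears the one group that is changed: a propyl group in the propyl member, an ethoxycarbonyl group in the ethoxycarbonyl member. This group stands on no reacting atom, and the methylene carbon lies between it and C9.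

The geometries come from B3LYP-D3(BJ)/def2-SVP for both levels; a gap is called only where it is larger than 1.0 kcal/mol; for either member a barrier is the height above the reactant at its lowest located minimum; every barrier below is an electronic energy in the gas phase. The propyl member's barrier stands at 44.0 kcal/mol and the ethoxycarbonyl member's at 44.7 kcal/mol at B3LYP-D3(BJ)/def2-SVP; at 0.7 kcal/mol apart the two are too close to call. The barriers at ωB97M-V/def2-TZVP are 50.9 kcal/mol for the propyl member and 52.2 kcal/mol for the ethoxycarbonyl member; between the two lies a gap of 1.3 kcal/mol, the propyl member being the lower. Going from B3LYP-D3(BJ)/def2-SVP to ωB97M-V/def2-TZVP, the barrier of the propyl member moves by +6.9 kcal/mol, that of the ethoxycarbonyl member by +7.5 kcal/mol; taken as the ethoxycarbonyl member's barrier less the propyl member's, the gap is +0.7 kcal/mol at B3LYP-D3(BJ)/def2-SVP and +1.3 kcal/mol at ωB97M-V/def2-TZVP, a move of 0.6 kcal/mol. Among 46 counted pairs that 46 reactions of the class form, the same change of level moves a barrier by 7.6 kcal/mol in the median and a pair's gap by 0.4 kcal/mol, sizes without sign; eight of ten gaps move by 1.1 kcal/mol or less; of the 30 pairs whose gap is called at B3LYP-D3(BJ)/def2-SVP, the order at ωB97M-V/def2-TZVP is the same in 26, the reverse in none and too close to call in 4; this pair is one of those counted. As for a further pair of this class, take the gap at B3LYP-D3(BJ)/def2-SVP as the estimate of the gap at ωB97M-V/def2-TZVP, usually to within 1.1 kcal/mol; against a gap's 0.4 kcal/mol, a barrier's own median move is 7.6 kcal/mol: twice as much or more; how true either level is lies outside these numbers. The gap of this pair moves by 0.6 kcal/mol, which lies within the 1.1 kcal/mol that covers eight cases of ten; the order of the two is too close to call at B3LYP-D3(BJ)/def2-SVP and called at ωB97M-V/def2-TZVP, with the propyl member the lower.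

How often such an estimate holds was counted on some computed cases of the class; for further cases it may hold less often.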